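The bonds to be made in `[CH:3]#[N+:9][CH2-:5].FC(F)[C:6]#[CH:4]>>FC(F)[C:6]1=[CH:4][CH2:5][N:9]=[CH:3]1` are C3-C6 and C5-C4. The step drawn here, read from left to right, is a 1,3-dipolar cycloaddition of a nitrile ylide to an alkyne. The left side holds two molecules. The ylide `[CH:3]#[N+:9][CH2-:5]` has three heavy atoms in a row: C3 carries one hydrogen and a triple bond to N9, N9 bears a formal positive charge, and C5 is a methylene end with a formal negative charge. The alkyne `[CH:4]#[C:6]C(F)F` has a hydrogen on C4 and a difluoromethyl group on C6. The right side holds one molecule, `FC(F)[C:6]1=[CH:4][CH2:5][N:9]=[CH:3]1`, a neutral five-membered ring with one nitrogen atom. The new bond C3-C6 joins the hydrogen-bearing end of the ylide to the alkyne carbon with the difluoromethyl group, and the new bond C5-C4 joins the methylene end to the alkyne carbon with the hydrogen. No drawn bond breaks. C6-C4 is a triple bond in the alkyne and a double bond in the product, and the triple bond from C3 to N9 in the ylide appears as a double bond in the product. Electronic energies in the gas phase are used throughout; only the level of the energy changes: the geometries are those of B3LYP-D3(BJ)/def2-SVP; a reaction energy is the difference between the separate, relaxed molecules of the two sides. For this step the calculation gives a reaction energy of -97.2 kcal/mol at B3LYP-D3(BJ)/def2-SVP and of -91.6 kcal/mol at B3LYP-D3(BJ)/def2-TZVP; that is a shift of +5.6 kcal/mol. Within the class, over 296 counted steps, the median shift is +5.6 kcal/mol, with eight of ten between +5.1 kcal/mol and +6.4 kcal/mol; this step is among those counted and lies inside that span. As to a further step of the class, its reaction energy at B3LYP-D3(BJ)/def2-SVP plus 5.6 kcal/mol stands for the one at B3LYP-D3(BJ)/def2-TZVP, with a margin of 0.8 kcal/mol, that span's farthest reach from its median; what the margin covers is the shift's spread among the counted steps, not the error of either level. Worked on this step, -97.2 kcal/mol plus 5.6 kcal/mol makes -91.6 kcal/mol: the value at B3LYP-D3(BJ)/def2-TZVP, to the tenth.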